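Notes to self, starting at the reactant end, where the two partners are still whole molecules and nothing has been redrawn. The labelled reaction is `CN(C)C(=O)[CH:2]=[N+:9]=[N-:4].NC(=O)[CH:1]=[CH2:5]>>CN(C)C(=O)[C@@H:2]1[N:9]=[N:4][CH2:5][C@H:1]1C(N)=O`.

One partner is `CN(C)C(=O)[CH:2]=[N+:9]=[N-:4]`. It has a dimethylamide group on C2, then C2 is double-bonded to N9, which carries the formal plus charge, and N9 is double-bonded to the terminal N4, which carries the formal minus charge. The other partner is `NC(=O)[CH:1]=[CH2:5]`. Its primary amide group sits on C1, and C5 is the free methylene end of the double bond.

The product is `CN(C)C(=O)[C@@H:2]1[N:9]=[N:4][CH2:5][C@H:1]1C(N)=O`. Reading the ring off the drawing: C2, N9, N4, C5, C1 and back to C2, a five-membered ring. The two amide groups end up on neighbouring ring carbons, C2 and C1.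

What has to happen, read from the drawings alone. C2-C1 forms. N4-C5 forms. C2-N9 drops to a single bond, and C1-C5 drops to a single bond. N9 and N4 stay drawn as a double bond on both sides, and the formal charges are gone in the product. The reacting atoms form a ring of five atoms at the transition state.

Questions I want answered by walking the path. Do the two new bonds change together or one after the other? Where on the path does the transition state lie? How high is the barrier?

Conventions, so I do not mix things up later: by bond order is meant the Wiberg bond order in the IAO basis. For the energies, the level is B3LYP-D3(BJ)/def2-SVP in the gas phase and the energies are given in electronic energy, unless something else is named; a barrier is counted from the complex of the two partners.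

The place to begin looking is the two gaps that have to close, the one from C2 to C1 and the one from N4 to C5. In the calculation, 4% into the stretch of the path in which the bonds change, the electronic energy at B3LYP-D3(BJ)/def2-SVP in the gas phase stands at 8.7 kcal/mol above the complex of the two partners; C2-C1 is 2.66 Å long (bond order 0.05), N4-C5 is 2.54 Å long (0.07).

Next thing to look at is the top of the profile. As for its position, the transition state comes at 42% of the stretch of the path in which the bonds change. The computed climb comes out as an 18.9 kcal/mol barrier in electronic energy above the complex of the two partners at B3LYP-D3(BJ)/def2-SVP in the gas phase. Single points on the same geometries give a 20.9 kcal/mol barrier in electronic energy above the complex of the two partners at ωB97M-V/def2-TZVP//B3LYP-D3(BJ)/def2-SVP in the gas phase.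

Beyond the top, the same two contacts are worth checking again on the product side, to see what they look like as the ring closes. There, 77% into the stretch of the path in which the bonds change, the electronic energy at B3LYP-D3(BJ)/def2-SVP in the gas phase stands at 2.6 kcal/mol above the complex of the two partners; C2-C1 is 1.87 Å long (bond order 0.77), N4-C5 is 1.79 Å long (0.79).

That leaves the question of sequence between the carbon-carbon contact and the nitrogen-carbon contact. The computed bond orders settle it: along the path N4-C5 and C2-C1 change together.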